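The forecaster could see the structures, the bonds that change, the level of theory and the medium, but it could see no number from the calculation. The reaction as drawn is `C[C:7](C)([C:8](=O)O)[C@:6](N)(O)[CH3:9]>>C[C:7](C)=[C:6](N)O.O=[C:8](O)[CH3:9]`. In the starting molecule, C6 carries the methyl carbon C9, an amino group and a hydroxyl group, and it is joined to C7. C7 is bonded to four carbons: two methyl carbons, C6 and the carboxyl carbon C8. The two products are `C[C:7](C)=[C:6](N)O`, which keeps C6 and C7, and `[CH3:9][C:8](=O)O`, which holds C8 and C9. The amino and hydroxyl groups stay on C6 across the arrow, and both oxygens of the carboxyl group stay on C8. So one bond forms and two break: C9-C8 forms, C6-C9 breaks and C7-C8 breaks. C6-C7 rises to a double bond in the same step.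

From the structures one would expect C9, C6, C7 and C8 to form a four-membered ring at the transition state. The forecaster pictured the methyl group sliding across the C6-C7 bond. The forecaster reasoned that a concerted four-centre alkyl migration would be thermally disfavoured in the absence of a polar driving force. Its barrier should therefore exceed those of pericyclic steps through larger arrays. The forecaster thought that the electrophilic carbon C8 could accept the migrating methyl. The forecaster argued that the amino and hydroxyl groups on C6 would push electron density into the forming double bond. That push should lower the cost somewhat. The forecaster judged that neither effect could turn this four-centre shift into an easy step. A breaking and a forming carbon-carbon bond in one array should be roughly balanced at the saddle point. C7-C8 should be clearly stretched there, and C9-C8 should be a little longer still. The forecaster assumed that methyl migration would lag behind the cleavage. The forecaster concluded that the saddle point would lie central between the two ends of the path.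

For the height of the climb, barriers are counted from the minimum at the reactant end of the path; unless something else is named they are given in electronic energy, in the gas phase, at ωB97M-V/def2-TZVP//B3LYP-D3(BJ)/def2-SVP. On the geometries optimised at B3LYP-D3(BJ)/def2-SVP, the saddle point's and those of the minima on both sides, the barrier in electronic energy above the minimum at the reactant end of the path in the gas phase comes to 73.6 kcal/mol at B3LYP-D3(BJ)/def2-SVP, 79.0 kcal/mol at M06-2X/def2-TZVP and 78.3 kcal/mol at ωB97M-V/def2-TZVP. The blind forecast of 68.0 kcal/mol for the barrier in electronic energy above the minimum at the reactant end of the path at ωB97M-V/def2-TZVP//B3LYP-D3(BJ)/def2-SVP in the gas phase lies 10.3 kcal/mol under the calculated value. The step as a whole carries a reaction energy of 14.6 kcal/mol in electronic energy between the minima at the two ends of the path at ωB97M-V/def2-TZVP//B3LYP-D3(BJ)/def2-SVP in the gas phase.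

The next question concerns the geometry of the four reacting atoms. How far has the bond to the carboxyl carbon stretched? The optimised structures have C7-C8 at 1.53 Å at the reactant end of the path and C7-C8 at 1.55 Å at the transition state. The forecast of 2.05 Å for C7-C8 is 0.50 Å longer than the calculated value. What of the contact between the methyl carbon and its new partner? Along the path the calculation places C9-C8 at 1.50 Å at the product end of the path and C9-C8 at 2.03 Å at the transition state. The forecast of 2.12 Å for C9-C8 is 0.09 Å longer than the calculated value and counts as a hit. The link that the methyl carbon leaves appears with C6-C9 at 1.53 Å at the reactant end of the path and C6-C9 at 2.44 Å at the transition state. C6-C9 at the transition state, 2.44 Å, is longer than C7-C8, 1.55 Å.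

Lengths alone leave open how much bonding remains in the array. By bond order is meant the Wiberg bond order in the IAO basis, by charge the IAO charge, at B3LYP-D3(BJ)/def2-SVP. The array carries C9-C8 with a bond order of 0.49 at the transition state, C6-C9 with a bond order of 0.18 and C7-C8 with a bond order of 0.88. Beside these stands C6-C7 with a bond order of 0.96. The breaking C7-C8 and the forming C9-C8 are less evenly balanced at the saddle point than the forecaster expected. For the methyl carbon the calculation has -0.40 e on C9 at the reactant end of the path and -0.60 e on C9 at the transition state. Its old partner has 0.33 e on C6 at the reactant end of the path and 0.45 e on C6 at the transition state.

Now the course of the path. The path runs in one stage. In the sequence of events, along the path C9-C8 changes before C7-C8, and along the path C6-C9 changes before C7-C8. Bond by bond, C9-C8 stands at 49% of its change in bond order at the transition state, and C6-C9 stands at 81% of its change in bond order. For the remaining bond, C7-C8 stands at 7% of its change in bond order. The guess that methyl migration would lag behind the cleavage does not hold: the migration runs ahead of the breaking of C7-C8. On average the three forming and breaking bonds stand at 46% of their change in bond order, and the array has a synchronicity of 0.58 at the transition state. The blind forecast that the transition state would be central holds: the saddle point is central.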